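`COC[C:4]1=[CH:7][O:3][C:8]1(C)C>>COC[C:4]([CH:7]=[O:3])=[C:8](C)C`

`CCC(=O)[C:4]1=[CH:7][O:3][C:8]1(C)C>>CCC(=O)[C:4]([CH:7]=[O:3])=[C:8](C)C`

The two reactions shown share their class: either one, taken from left to right as drawn, is a four-electron ring opening of a 2H-oxete.

What stays the same in both reactions is the set of atoms whose bonds change, and the way in which those bonds change. The left-hand side of the methoxymethyl member and of the propanoyl member is a four-membered ring of one oxygen and three carbons. Around that ring run O3, C7, C4 and C8, with a hydrogen on C7, two methyl groups on C8 and the ring's double bond at C7-C4. The right-hand side of each has no ring: C7 is now an aldehyde carbon, and C4 is doubly bonded to the carbon that bears the two methyl groups. The O3-C8 bond is lost. O3-C7 rises to a double bond, C4-C8 rises to a double bond, and C7-C4 drops to a single bond. The one group that is changed stands on C4. In the methoxymethyl member it is a methoxymethyl group, joined through its methylene carbon; in the propanoyl member it is a propanoyl group, joined through its carbonyl carbon. On both sides of each reaction this group sits directly on C4, an atom whose bonds change.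

Lower means more negative or less positive, and a lower member is named only where the two differ by more than 1.0 kcal/mol; a reaction energy is, for both members, the difference between the reactant and the product, each at its lowest located minimum, left-hand side subtracted from right-hand side; neither kind of energy has structures of its own: structures and harmonic frequencies are those of B3LYP-D3(BJ)/def2-SVP; the four reaction energies are computed at B3LYP-D3(BJ)/def2-SVP for the gas phase; in the free energies the temperature is 298.15 K and each molecule is an ideal gas at 1 atm.

The methoxymethyl member's reaction energy in electronic energy amounts to -23.8 kcal/mol, the propanoyl member's to -16.0 kcal/mol: the methoxymethyl member is lower in reaction energy by 7.8 kcal/mol.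

Taken in free energy, the reaction energy is -25.3 kcal/mol in the methoxymethyl member's case and -17.7 kcal/mol in the propanoyl member's; the two differ by 7.6 kcal/mol, with the methoxymethyl member the lower.

The propanoyl member's reaction energy less the methoxymethyl member's equals the energy of an exchange on paper, in which the propanoyl member's reaction runs forwards and the methoxymethyl member's backwards.

The step from electronic energy to free energy changes the reaction energy of the methoxymethyl member by -1.5 kcal/mol and that of the propanoyl member by -1.7 kcal/mol: the difference goes from +7.8 kcal/mol to +7.6 kcal/mol, a change of 0.2 kcal/mol.

From 264 reactions of this class 368 pairs were formed and counted: by size, reaction energies shift by 1.4 kcal/mol in the median and differences change by 0.4 kcal/mol; eight in ten differences change by no more than 0.7 kcal/mol; 303 pairs can be ranked in electronic energy, and in free energy the ranking is unchanged in 290, reversed in none and lost, as too close, in 13; this pair was itself counted.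

For a pair of the class that was not counted, carry the difference in electronic energy over unchanged; eight times out of ten the difference in free energy lies within 0.7 kcal/mol of that; the lower member stays the lower in 290 of 303 pairs that can be ranked; for a single reaction energy the median shift is 1.4 kcal/mol, two times the difference's 0.4 kcal/mol or more; the accuracy of the harmonic treatment is not what these counts test.

This pair's own difference changes by 0.2 kcal/mol between the two settings, within the rule's 0.7 kcal/mol; the ranking is the same both times: the methoxymethyl member lies lower in electronic energy and in free energy.

How often such an estimate holds was counted on some computed cases of the class; for further cases it may hold less often.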